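Every bond stays in place on both sides of this step, and the start and the end carry one and the same drawing. Here it is: `[CH2:2]1[CH2:5][CH2:7][CH:3]([C:1]2CSc3n(N=2)c(-c2[nH]nc(c2)-c2ccccc2)nn3)[CH2:6][CH2:4]1`. What moves? What happens here is a cyclohexane ring leaving its chair. You can read that ring off the labels as C3-C6-C4-C2-C5-C7, a loop of carbons joined through C3 to C1. Follow it round with your finger: C3 carries C1 and one hydrogen, and every other member is a methylene. C1 is the imine carbon of a six-membered ring that holds sulfur and is fused to a triazole, and a pyrazole and a phenyl extend from that triazole. OrbMol v2 (a neural network potential) yielded the energies and structures. How does the ring stand at the outset? In the chair, C1 on C3 is axial. The path starts from this chair, which need not be the lower one.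

The forecaster began from the parent ring, treating this one as an ordinary saturated carbon ring with a single substituent. That starting point supplied both the cost of leaving the chair and the height of the twist-boat above it. The deciding feature was the reference state: with flat C1 sitting over the axial hydrogens on C4 and C5, the starting chair already carried some strain. The forecaster judged that penalty milder than for a bulky alkyl group, reasoning that a flat carbon can turn its thin edge to those hydrogens (a mistake, as such a group eases the strain by turning its face to them) and that weak contact with the ring might ease it further. As the ring twisted, C1 was expected to drift toward a pseudo-equatorial place and shed part of that strain, which put the end form a little lower against the start than in the parent ring. The barrier was judged to fall by less, as eclipsing strain was thought to dominate at the saddle point with only part of the axial strain released. The phenyl, pyrazole and triazole groups were taken as distant spectators with no direct contact with the moving ring.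

Now turn to the calculation. What stands behind its numbers? The potential imitates ωB97M-V/def2-TZVPD. Now follow the path. The ring begins as a chair and ends as a twist-boat. The total pucker of the ring moves from 0.56 Å through 0.56 Å in the transition structure to 0.76 Å. What does the climb cost? Numbers mean gas-phase electronic energy, measured from the starting form. The path crosses a saddle point 9.3 kcal/mol above the start. The barrier belongs to one starting conformer. Now hold the forecaster's barrier against that number. The forecast of 9.8 kcal/mol for the barrier ended up 0.5 kcal/mol too high. And the final form? Counted from the start, the final form is 5.2 kcal/mol higher. On the end minus the start the forecaster gave 4.4 kcal/mol, which is 0.8 kcal/mol too low. Seen from the far side, the same saddle asks 4.1 kcal/mol for the reverse step. Where does the path stop? This is the first leg of a ring inversion; the way on to the other chair was not computed.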